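At the reactant end of the path stands `CCOc1cccc(OC(=S)SC)c1`, with every bond still as drawn on the left of the step. The step itself, with its reacting atoms labelled, is `CCOc1ccc[c:4]([O:3][C:8](SC)=[S:2])c1>>CCOc1ccc[c:4]([S:2][C:8](SC)=[O:3])c1`. The step drawn here, read from left to right, is a 1,3 shift of an aryl group from oxygen to sulfur in O-aryl thiono compounds.

The left-hand structure is a benzene ring with two substituents. One is an ethoxy group. The other is attached through C4, the ring carbon meta to the carbon that bears the ethoxy group. C4 carries O3, O3 is bonded to C8, and C8 carries a methylthio group and a doubly bonded sulfur, S2. So C4, O3, C8 and S2 make up a chain of four atoms, with C4 at one end and S2 at the other. In the right-hand structure C4 carries S2, S2 is bonded to C8, and C8 carries O3 as a doubly bonded oxygen beside the same methylthio group. The ethoxy group and the remaining ring atoms are drawn alike on both sides.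

Reading one side against the other, C4-S2 forms and C4-O3 breaks. O3-C8 rises to a double bond and C8-S2 drops to a single bond. C4 is the atom at which the two drawn changes of its bonds meet. What the drawing leaves open is how the energy and these four atoms behave along the path, and this discussion stays with what the calculation shows.

For everything that follows, unless the sentence names something else, read every energy as electronic energy at B3LYP-D3(BJ)/def2-SVP in the gas phase and every barrier as measured from the minimum at the reactant end of the path; the charges are IAO charges and the bond orders are of Wiberg's kind, in the IAO basis. How long are C4-S2 and C4-O3 on the way to the transition state? In the calculation, 26% into the stretch of the path in which the bonds change, the electronic energy at B3LYP-D3(BJ)/def2-SVP in the gas phase stands at 32.2 kcal/mol above the minimum at the reactant end of the path; C4-S2 is 2.46 Å long (bond order 0.21), C4-O3 is 1.66 Å long (0.72).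

Where does the transition state lie? 47% of the stretch of the path in which the bonds change lies before the transition state. Judged by how far the bond changes have come at the transition state, 53% on average (under 40% early, over 60% late), the transition state is central; the per cent of the stretch says where it lies on the way, which is another measure. How high does it stand? The calculation gives a 40.6 kcal/mol barrier at B3LYP-D3(BJ)/def2-SVP in the gas phase, in electronic energy, above the minimum at the reactant end of the path. Right beside it stands a 41.8 kcal/mol barrier at ωB97M-V/def2-TZVP//B3LYP-D3(BJ)/def2-SVP in the gas phase, in electronic energy, above the minimum at the reactant end of the path. The path has a single stage.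

Next, the atoms to look at are again S2 and O3, each at its distance from C4. Along the computed path, 98% into the stretch of the path in which the bonds change, the electronic energy at B3LYP-D3(BJ)/def2-SVP in the gas phase stands at 11.9 kcal/mol above the minimum at the reactant end of the path; C4-S2 is 1.98 Å long (bond order 0.94), C4-O3 is 2.30 Å long (0.03). The point at 98% of that stretch is not the path's end: its energy stands 26.3 kcal/mol above the minimum at the product end of the path. The step carries a reaction energy of -14.4 kcal/mol at B3LYP-D3(BJ)/def2-SVP in the gas phase, in electronic energy, between the minima at the two ends of the path.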